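How high is the barrier of this step? We put it on the board: `[Pd+:1]<-1([C@@H:3]([CH2:6]c2c(OC)c(cc(Cl)c2)-c2[nH]ccc2)C(=O)OC)<-[P:2](C(C)C)(CC[P:4]1(C(C)C)C(C)C)C(C)C>>[PdH+:1]<-1<-2(<-[P:4](CC[P:2]1(C(C)C)C(C)C)(C(C)C)C(C)C)<-[CH:6](=[CH:3]2C(OC)=O)c1cc(Cl)cc(-c2[nH]ccc2)c1OC`. The change drawn is a beta-hydride elimination at cationic palladium. In the starting complex Pd1 carries bis(diisopropylphosphino)ethane. Both geometries and energies stem from OrbMol v2, which is a neural network potential.

Let us read the drawing from the metal outward. P2 and P4 close a chelate ring through Pd1 by way of their carbon bridge, and each phosphorus also holds isopropyl groups. The remaining partner on Pd1 is C3, which carries a methyl ester, one hydrogen and C6. C6 carries H6, a second hydrogen and a benzene ring. That ring has a methoxy group beside the attachment point, a pyrrole ring on the next carbon, joined through the carbon beside its ring nitrogen, and a chloro group further round.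

Which atoms move? In the drawing Pd1-H6 forms while C6-H6 breaks; C6 joins Pd1 as part of the bound alkene.

Now we list what the drawing leaves open. Does the metal touch the moving hydrogen before the step begins? Though it is not drawn, at the start H6 and C6 are already held by Pd1, an agostic contact. What stands across the metal from what? At the start C3 stands across Pd1 from P2, at the end the former H6 from P4, and no rearranged form was computed. Where do the ester and the benzene ring finish around the new carbon-carbon double bond? The bound alkene ends with its two groups on opposite sides of the double bond. What is the total charge, and does a partner ion stand beside the complex? The system holds a single positive charge, and no counterion was included.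

How far has the hydrogen travelled at the top of the climb? C6-H6 is 1.17 Å at the start and 1.71 Å at the saddle point. Pd1-H6 is 1.59 Å at the saddle and 1.57 Å at the end. What do the carbons do meanwhile? Pd1-C6 is 2.31 Å at the start and 2.25 Å at the saddle point. At the transition state Pd1-C3 reads 2.17 Å; it is 2.06 Å at the start and 2.26 Å at the end. C3-C6 is 1.50 Å at the start, 1.41 Å in the transition state and 1.37 Å at the end. And how do the phosphorus atoms respond? At the start Pd1-P2 is 2.33 Å, at the transition state 2.27 Å, at the end 2.24 Å. At the transition state Pd1-P4 measures 2.33 Å; it is 2.25 Å at the start and 2.37 Å at the end. At the transition state the angle P2-Pd1-H6 is 86°, at the end 76°.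

We turn to the energies, and first we state their footing. OrbMol v2 aims to copy ωB97M-V/def2-TZVPD, and a small network trained at this level on like steps corrected the electronic energies. Zero-point energy is left out of the electronic energies, while a hydrogen moves in this step. The zero is the starting form, in gas-phase electronic energy. The forward climb is a 6.0 kcal/mol barrier. The barrier rests on a single starting conformer. Where does the final form lie? Counted from the start, the final form is 4.6 kcal/mol higher. How much weight can the way back carry? In one direction, forward or back, the barrier is near the error of the method. This is a single step of the cycle, from a complex treated as already formed.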